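`C[Si](C)(C)C/[CH:7]=[O+:9]/[BH3-:4]`

How far along its path does the saddle point of the step below lie, how does that place go with the reaction energy, inside the step's class and from class to class, and does this step go with its class?

In the structures as drawn, C7 bears one hydrogen and one methylene group, and that methylene group carries a trimethylsilyl group. Next to C7 stands O9, joined to it by a double bond and drawn with a positive formal charge. On the other side of O9 stands B4, drawn with a negative formal charge and bearing three hydrogens, of which H4 is one. The silicon atom is bonded to four carbons, three of them in methyl groups and the fourth in the methylene group, and it stands two bonds away from C7.

The reaction as drawn is `C[Si](C)(C)C/[CH:7]=[O+:9]/[BH3-:4]>>C[Si](C)(C)C[CH2:7][O:9][BH2:4]`. As drawn, from left to right, this step is a hydride shift from boron to carbon in the Lewis adduct of a borane and a carbonyl compound.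

The reactant is one molecule, the adduct in which O9 links the carbonyl carbon C7 to B4. The product is also one molecule, and its heavy atoms keep the same sequence: silicon, the methylene carbon, C7, O9, B4. H4 leaves B4 and arrives on C7. H4-C7 forms. B4-H4 breaks. C7-O9 drops to a single bond. B4-O9 is drawn as a single bond on both sides. C7 has three neighbours in the reactant, namely a hydrogen, the methylene carbon and O9, and four in the product, where H4 joins them. B4 has four neighbours in the reactant, namely three hydrogens and O9, and three in the product, namely two hydrogens and O9. In the product O9 is bonded to C7 and B4, and the structure is drawn with no formal charge on either O9 or B4. The trimethylsilyl group and the methylene group next to C7 are drawn unchanged on both sides.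

A bond's progress is the share made of its change in Wiberg bond order from end to end of the path; the energies, electronic, in the gas phase, at B3LYP-D3(BJ)/def2-SVP, count from the minimum at the reactant end of the path. The step has a barrier of 15.9 kcal/mol and a reaction energy of -31.6 kcal/mol. At the saddle point H4-C7 measures 2.00 Å (bond order 0.09) and B4-H4 measures 1.25 Å (bond order 0.84). There the two forming and breaking bonds have come 12% of their way on the mean; in its class, 85 steps computed alike, the median is 10% and eight of ten lie between 4% and 14%: this step lies inside that span. Of these steps the half with a reaction energy of -37.5 kcal/mol or under has its saddle points at a median of 12%, the other half at 10%: 2 points apart, the more downhill half the further along, but step by step the tie is weak (a correlation of -0.16 between reaction energy and progress; short of -0.50): in this class the two halves do not part clearly; this step is of the less downhill half. Over 116 classes computed alike the classes' saddle points lie at a median of 27% in the most downhill third of the classes, by their median reaction energies (-107.7 kcal/mol to -31.9 kcal/mol), of 40% in the middle third and of 51% in the third at the uphill end (-6.0 kcal/mol to +37.8 kcal/mol); this step's class, at -37.5 kcal/mol, stands in the first third; for related steps textbooks know this direction, the more downhill the earlier the saddle point, as the Hammond postulate; inside this step's own class, as said, the halves do not show it. In this step's class the bonds have come within 6 points of the class's median in eight of ten or more of the steps: so much to allow for on a next step of the class.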